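What could the forecaster see, and what was hidden from it? It saw two drawn molecules, the list of bonds that change, and the method; it saw no energy, no length and no optimised geometry. Partner A is `[CH2-:5]/[NH+:6]=[CH:2]\C`, which bears C2, C5 and N6, and partner B is `N[CH2:1]O`, which bears C1 and H1. In partner A the carbon C5 is drawn with a negative formal charge and N6 with a positive one, and C2 carries a methyl group. In partner B an amino group and a hydroxyl group both stand on C1, the carbon that also bears H1. As drawn, C1-C5 forms, C2-H1 forms and C1-H1 breaks.

From these drawings the forecaster reasoned that the lone pairs on the two groups at C1 would push electron density toward H1 and make it ready to leave as a hydride. It thought that C2 would want that hydride, and that C5 would be suited to C1 as the hydride departs. The forecaster argued that the two new bonds should support each other. It also judged the charge-separated partner to be high in energy and the saturated product to be neutral, so the step should release a great deal of energy. On those grounds the forecaster expected a low to moderate barrier. It expected an early transition state, with C1-H1 stretched only slightly and with H1 still distant from C2.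

What has to be known first is where H1 sits at the saddle point. At the start of the path the optimised structure has a C1-H1 distance of 1.11 Å at the reactant end of the path. At the saddle point the same bond appears with a C1-H1 distance of 1.55 Å at the transition state. On this length, the forecast of 1.28 Å for C1-H1 is 0.27 Å shorter than the calculated value. The other side of the hydrogen is the next thing to ask about, and there the geometry shows a C2-H1 distance of 1.27 Å. The forecast of 1.48 Å for C2-H1 is 0.21 Å longer than the calculated value. The remaining contact, between the two carbons, stands at a C1-C5 distance of 2.66 Å.

How far has each bond changed, counted by something other than distance? A convention is needed here: by bond order is meant the Wiberg bond order in the IAO basis, by charge the IAO charge, at B3LYP-D3(BJ)/def2-SVP. By that count, C1-H1 has covered 63% of the way to its product bond order at the transition state, and C2-H1 has covered 62% of the way to its product bond order. For the carbon-carbon contact, C1-C5 has covered 35% of the way to its product bond order. Across the set, on average the three forming and breaking bonds stand at 53% of their change in bond order. As to where the saddle point lies along the path, the blind forecast that the transition state would be early does not hold: the transition state is central.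

How high is the climb? Before any energy can be read, its terms must be fixed: the level is M06-2X/def2-TZVP//B3LYP-D3(BJ)/def2-SVP in the gas phase and the energies are given in electronic energy, unless something else is named; a barrier is counted from the separated molecules. On the geometry's own method the calculation yields a barrier of 31.7 kcal/mol in electronic energy above the separated molecules at B3LYP-D3(BJ)/def2-SVP in the gas phase. A second functional on the same structures returns a barrier of 37.0 kcal/mol in electronic energy above the separated molecules at ωB97M-V/def2-TZVP//B3LYP-D3(BJ)/def2-SVP in the gas phase. A third functional, again on these structures, brings a barrier of 38.4 kcal/mol in electronic energy above the separated molecules at M06-2X/def2-TZVP//B3LYP-D3(BJ)/def2-SVP in the gas phase. The blind forecast of 16.0 kcal/mol for the barrier in electronic energy above the separated molecules at M06-2X/def2-TZVP//B3LYP-D3(BJ)/def2-SVP in the gas phase lies 22.4 kcal/mol under the calculated value.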